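`C[SiH:1](C)[C@@H:9]1[CH:7]=[CH:6][CH:2]=[C:4]1CC#N`

Two bonds define this step: Si1-C4 forms and Si1-C9 breaks, in `C[SiH:1](C)[C@@H:9]1[CH:7]=[CH:6][CH:2]=[C:4]1CC#N>>C[SiH:1](C)[C@:4]1(CC#N)[CH:9]=[CH:7][CH:6]=[CH:2]1`. The step drawn here, read from left to right, is a [1,5]-sigmatropic shift of a silyl group around a cyclopentadiene ring. The ring as drawn has five carbon atoms. Silicon starts on C9, a ring carbon that also carries a hydrogen, and ends on C4, the neighbouring ring carbon that carries the cyanomethyl group. The two double bonds of the ring move with it: C9-C7 rises to a double bond and C2-C6 rises to a double bond, while C4-C2 drops to a single bond and C6-C7 drops to a single bond. The product therefore has both substituents on C4.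

How high is the saddle point that joins these two structures? What value does that height take in each kind of energy, and from which point is it counted? To begin with, barriers are counted from the reactant at its lowest located minimum; unless something else is named they are given in electronic energy, in the gas phase, at ωB97M-V/def2-TZVP//B3LYP-D3(BJ)/def2-SVP. For this shift the calculation finds a barrier in electronic energy above the reactant at its lowest located minimum at ωB97M-V/def2-TZVP//B3LYP-D3(BJ)/def2-SVP in the gas phase that comes to 13.1 kcal/mol.

Zero-point energy is the first term to enter, and with it the step has a barrier in electronic energy with zero-point energy above the reactant at its lowest located minimum at ωB97M-V/def2-TZVP//B3LYP-D3(BJ)/def2-SVP in the gas phase that comes to 12.8 kcal/mol. Going from electronic energy to electronic energy with zero-point energy at B3LYP-D3(BJ)/def2-SVP in the gas phase moves the barrier, counted from the reactant at its lowest located minimum, by 0.2 kcal/mol, which counts as about the same. Enthalpy comes next, with a barrier in enthalpy above the reactant at its lowest located minimum at ωB97M-V/def2-TZVP//B3LYP-D3(BJ)/def2-SVP in the gas phase that comes to 12.4 kcal/mol. Free energy brings a barrier in free energy (harmonic, 1 atm) above the reactant at its lowest located minimum at ωB97M-V/def2-TZVP//B3LYP-D3(BJ)/def2-SVP in the gas phase that comes to 13.7 kcal/mol. Going from electronic energy to free energy (harmonic, 1 atm) at B3LYP-D3(BJ)/def2-SVP in the gas phase moves the barrier, counted from the reactant at its lowest located minimum, by 0.7 kcal/mol, which counts as about the same.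

The treatment of low modes after Grimme gives each vibration an entropy between that of a harmonic oscillator and that of a free rotor, the softer the vibration the closer to the rotor, while zero-point energy and enthalpy stay harmonic. With that treatment the calculation arrives at a barrier in free energy (low modes after Grimme, 1 atm) above the reactant at its lowest located minimum at ωB97M-V/def2-TZVP//B3LYP-D3(BJ)/def2-SVP in the gas phase that comes to 13.5 kcal/mol. A change of standard state gives a barrier in free energy (harmonic, 1 M) above the reactant at its lowest located minimum at ωB97M-V/def2-TZVP//B3LYP-D3(BJ)/def2-SVP in the gas phase that comes to 13.7 kcal/mol. Under the treatment after Grimme, the same change gives a barrier in free energy (low modes after Grimme, 1 M) above the reactant at its lowest located minimum at ωB97M-V/def2-TZVP//B3LYP-D3(BJ)/def2-SVP in the gas phase that comes to 13.5 kcal/mol.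

From where is the count made? All the barriers so far use the zero named at the outset. A starting point of its own gives the shift a barrier in electronic energy above the minimum at the reactant end of the path at ωB97M-V/def2-TZVP//B3LYP-D3(BJ)/def2-SVP in the gas phase that comes to 13.6 kcal/mol.

Where does the step lead? The step has a 3.0 kcal/mol reaction energy in electronic energy between the minima at the two ends of the path at ωB97M-V/def2-TZVP//B3LYP-D3(BJ)/def2-SVP in the gas phase. The calculation gives a 3.1 kcal/mol reaction energy in electronic energy between the minima at the two ends of the path at B3LYP-D3(BJ)/def2-SVP in the gas phase.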